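In `COC[C:9]1=[CH:5][N:8](C(=O)OC)[CH2:1]1>>COC[C:9](/[CH:5]=[N:8]/C(=O)OC)=[CH2:1]`, one bond has to break, N8-C1, and no bond is drawn as forming. Now read around the ring: C5-C9 drops to a single bond, N8-C5 rises to a double bond, and C9-C1 rises to a double bond. The four-membered ring of the reactant opens into a chain.

What do we change? You take the methoxymethyl member, `COC[C:9]1=[CH:5][N:8](C(=O)OC)[CH2:1]1`, and set beside it the (methoxycarbonyl)methyl member, `COC(=O)C[C:9]1=[CH:5][N:8](C(=O)OC)[CH2:1]1`. The two differ in the group on C9 and in nothing else. Where does that group sit? Look at the drawing: C9 is bonded to C1, and C1 is one end of the bond that breaks. The group therefore stands next to an end of N8-C1, and C9 itself belongs to both C9-C1 and C5-C9.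

That leaves you with two open questions. Does swapping the group touch the barrier? And what does N8-C1 look like at the transition state in each member?

One word on the energies first: the setting, unless another is named: electronic energy, ωB97M-V/def2-TZVP//B3LYP-D3(BJ)/def2-SVP, the gas phase, with a barrier measured from the reactant at its lowest located minimum. The methoxymethyl member has a barrier of 35.7 kcal/mol in electronic energy above the reactant at its lowest located minimum at ωB97M-V/def2-TZVP//B3LYP-D3(BJ)/def2-SVP in the gas phase for the methoxymethyl member. The (methoxycarbonyl)methyl member comes to a barrier of 36.7 kcal/mol in electronic energy above the reactant at its lowest located minimum at ωB97M-V/def2-TZVP//B3LYP-D3(BJ)/def2-SVP in the gas phase for the (methoxycarbonyl)methyl member. Set the two side by side, and the barrier in electronic energy above the reactant at its lowest located minimum at ωB97M-V/def2-TZVP//B3LYP-D3(BJ)/def2-SVP in the gas phase of the methoxymethyl member lies 1.1 kcal/mol below that of the (methoxycarbonyl)methyl member.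

Now to the saddle points, and a note for what comes next: the bond orders are of Wiberg's kind, in the IAO basis, at B3LYP-D3(BJ)/def2-SVP. Start with N8-C1, the bond that breaks. How long is it, and how far has it come? In the calculation, the two members are about the same in the N8-C1 distance and the share of its change in bond order that N8-C1 has made, all at the transition state. Where on the path does each saddle point stand? The transition state is central in both members.

And where does the step end? The reaction energy in electronic energy between the reactant and the product, each at its lowest located minimum at ωB97M-V/def2-TZVP//B3LYP-D3(BJ)/def2-SVP in the gas phase for the (methoxycarbonyl)methyl member, -13.2 kcal/mol, and that for the methoxymethyl member, -12.9 kcal/mol, are about the same.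

How far does the effect on the barrier hang on the method? The barrier in electronic energy above the reactant at its lowest located minimum at B3LYP-D3(BJ)/def2-SVP in the gas phase for the methoxymethyl member, 33.9 kcal/mol, is lower than that for the (methoxycarbonyl)methyl member, 35.0 kcal/mol.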